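I read the drawing before anything else. The reactant is `C[C:9](=[C:4]=O)[C:6](C)(C)[CH2:1]O`. C9 carries a methyl group and is doubly bonded to C4. C4 is doubly bonded to an oxygen as well. C9 also holds C6 by a single bond. C6 bears two methyl groups and C1. C1 is a methylene carbon with a hydroxyl group on it.

Now the product, `C[C:9]([C:4](=O)[CH2:1]O)=[C:6](C)C`. C1 sits on C4 there, and C4 is a carbonyl carbon with two carbon neighbours. C6 keeps its two methyl groups.

I list the changes. C1-C6 breaks. C1-C4 forms. C4-C9 drops to a single bond. C9-C6 rises to a double bond. The hydroxymethyl group changes its partner, and the double bond changes its place. The four reacting atoms are C1, C6, C9 and C4. They form a ring of four atoms at the saddle point.

What would one expect without a number? The forecaster pictured C1 bridging C6 and C4 in that four-membered arrangement. It reasoned that both partial bonds should be long, since the migrating carbon would be partly detached from both partners at once. The forecaster argued that the developing alkene would drive the cleavage, while bonding to C4 was expected to develop more slowly. So the forecaster expected the breaking bond to be further along than the forming one. On the barrier, the forecaster reasoned that such a shift should be costly, but that an electrophilic ketene carbon would ease the cost by accepting the migrating carbon readily.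

I take the geometry next. How long are the two partial bonds? For the saddle point the calculation gives lengths of 2.33 Å for C1-C6 and 2.05 Å for C1-C4 at the transition state. On the breaking bond: the forecast of 2.20 Å for C1-C6 came out 0.13 Å too short, which counts as a hit. On the forming bond: the forecast of 2.08 Å for C1-C4 came out 0.03 Å too long, which counts as a hit.

Lengths are one measure. Bond orders are another, and I fix the terms: by bond order is meant the Wiberg bond order in the IAO basis, by charge the IAO charge, at B3LYP-D3(BJ)/def2-SVP on the data set's geometries. The calculation gives C1-C6 with a bond order of 0.30 at the transition state and C1-C4 with a bond order of 0.45. On how far each has come: C1-C6 stands at 69% of its change in bond order, and C1-C4 stands at 46% of its change in bond order. On the two changing bonds: the blind forecast that C1-C6 would be further along than C1-C4 at the transition state has the numbers leaning in its favour: they put C1-C6 ahead, though not by enough on every measure for a firm call.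

What about the two bonds of the carbon frame? The calculation gives C4-C9 with a bond order of 1.50 at the transition state and C9-C6 with a bond order of 1.16.

Where does the charge sit on the three carbons of the shift? The calculation puts -0.14 e on C1, 0.32 e on C4 and 0.18 e on C6.

Which side does the saddle point look like? As an average, the two forming and breaking bonds have made 57% of their change in bond order on average. By the calculation, the transition state is central.

Now I need energies, and I state the convention once: energies are given in electronic energy at B3LYP-D3/TZVP in the gas phase, unless something else is named, and a barrier is counted from the reactant as the data set optimised it on its own. The saddle point and the energies, at B3LYP-D3/TZVP, come from the RGD1 data set, which assigned the saddle point to this reaction with a trained classifier and reports no path followed from it at a DFT level; ours, on the data set's geometries, are the bond orders and charges, at B3LYP-D3(BJ)/def2-SVP. The data set lists this step in the opposite direction: the side told here as the reactant is the one that it lists as the product, and the barrier told here is counted from the data set's own energies of the saddle point and of that side.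

How high is the climb? The calculation gives a barrier in electronic energy at B3LYP-D3/TZVP in the gas phase (above the reactant as the data set optimised it on its own) that comes to 68.6 kcal/mol. On the barrier: the blind forecast of 37.0 kcal/mol for the barrier in electronic energy at B3LYP-D3/TZVP in the gas phase (above the reactant as the data set optimised it on its own) came out 31.6 kcal/mol too low.

How do the two sides compare? The calculation gives a reaction energy of -8.7 kcal/mol in electronic energy at B3LYP-D3/TZVP in the gas phase (between the molecules of the two sides, each as the data set optimised it on its own).

One question is left, the way back. For it the calculation gives a reverse barrier in electronic energy at B3LYP-D3/TZVP in the gas phase (above the product as the data set optimised it on its own) that comes to 77.2 kcal/mol.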